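Two reactions, one change, and I start from the drawings. The reactant they share is `C[C:8](C)=[N+:6]=[N-:5]`. Its carbon, C8, carries two methyl groups, and N6 and N5 run on from it as a chain. The other reactant is `C/[CH:9]=[CH:1]/C` in the methyl member and `C/[CH:1]=[CH:9]/C=O` in the formyl member. Each has a carbon-carbon double bond between C9 and C1. C1 carries a methyl group in both. C9 carries the group that varies: methyl in one member, formyl in the other. Two bonds form: C8-C9 and N5-C1. C9-C1 and C8-N6 each drop to a single bond. That puts the change directly on an atom that gains a bond, and C1, which gains the other new bond, sits next to it.

What would the formyl group do to the barrier? The forecaster reasoned that the dipole carries a high-lying occupied orbital and reacts fastest with electron-poor alkenes. It reasoned that the formyl group would lower the alkene's empty orbital and strengthen the orbital match. It expected the methyl member to form both bonds against a poorly matched orbital pair. The forecaster expected the formyl member to have the lower barrier. It guessed a definite size for that gap.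

The level is ωB97M-V/def2-TZVP//B3LYP-D3(BJ)/def2-SVP in the gas phase and the energies are given in electronic energy, unless something else is named; a barrier is counted from the separated molecules. For the ranking of the two members, the blind forecast that the formyl member would have the lower barrier holds: the barrier in electronic energy above the separated molecules at ωB97M-V/def2-TZVP//B3LYP-D3(BJ)/def2-SVP in the gas phase for the methyl member, 15.3 kcal/mol, is higher than that for the formyl member, 8.3 kcal/mol. The blind forecast of 7.0 kcal/mol for the gap by which the formyl member would lie below the other, both barriers taken in electronic energy above the separated molecules at ωB97M-V/def2-TZVP//B3LYP-D3(BJ)/def2-SVP in the gas phase, came out exactly right, which counts as a hit.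

With formyl in place of methyl on C9, the calculation says that the barrier in electronic energy above the separated molecules at ωB97M-V/def2-TZVP//B3LYP-D3(BJ)/def2-SVP in the gas phase of the formyl member lies 7.0 kcal/mol below that of the methyl member. One more pair of barriers is worth a look before I leave the energies. In the calculation, the barrier in electronic energy above the separated molecules at B3LYP-D3(BJ)/def2-SVP in the gas phase for the methyl member, 12.2 kcal/mol, is higher than that for the formyl member, 5.3 kcal/mol.

Now I go to the transition states. The change sits on C9. I ask next about C8-C9, the bond that C9 gains. Bond orders are Wiberg bond orders in the IAO basis, at B3LYP-D3(BJ)/def2-SVP. For that bond and the pair of forming bonds, the two members are about the same in the C8-C9 distance and the mean share of their change in bond order that the two forming bonds have made, all at the transition state. I note that and move on.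

How do the two bonds stand in the methyl member? C8-C9 and N5-C1 are about equally far along at the transition state of the methyl member. How evenly do they change across the pair? In the computed structures, the synchronicity at the transition state of the formyl member, 0.88, is smaller than that at the transition state of the methyl member, 0.96. Where on the path do these saddle points sit? The transition state is early in both members. Where does the step end? On the calculation's figures, the reaction energy in electronic energy between the separate, relaxed molecules of the two sides at ωB97M-V/def2-TZVP//B3LYP-D3(BJ)/def2-SVP in the gas phase for the methyl member, -42.9 kcal/mol, is lower than that for the formyl member, -39.2 kcal/mol.

Next I look at N5-C1, the new bond at C1, right beside the carbon that carries the change. In the optimised structures, N5-C1 at the transition state of the formyl member, 2.09 Å, is shorter than that bond at the transition state of the methyl member, 2.25 Å. Does the N5-C1 distance at the transition state go along with the barrier here?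

In this pair the lower barrier in electronic energy above the separated molecules at ωB97M-V/def2-TZVP//B3LYP-D3(BJ)/def2-SVP in the gas phase goes with the shorter N5-C1 distance at the transition state.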